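Put yourself in the forecaster's seat and look at the two reactants, `C[CH:7]=[O:2]` and `N=[CH2:6]`, and at the single product, `[H]/N=[CH:6]\[O:2][CH2:7]C`. The forecaster thought at once of a small cyclic array made of C6, H6, C7 and O2. It reasoned that a ring of so few reacting atoms would be a costly arrangement for a hydrogen shift, so the barrier should be high. What could soften that cost? The forecaster argued that the nitrogen lone pair next to C6 would feed electron density into C6 as H6 departs with its electron pair. It reasoned that this support should steady the positive character developing on C6. The forecaster judged that the methyl group on C7 would make that carbon a somewhat poorer taker of hydride, with little effect on the barrier. It also reasoned that the lack of any surrounding medium would leave a polarised transition state without support, so the barrier should stay high. And where would the saddle point sit? The forecaster thought that the step trades one bond to hydrogen for another and a carbonyl double bond for a carbon-oxygen single bond, so both sides should be close in energy. The forecaster concluded that the transition state should be central. It pictured the hydrogen about equally shared between its two carbons, with C6-H6 expected to be stretched and C7-H6 expected to be a touch longer than that.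

Before any number, read the drawn structures yourself. C7-H6 forms and C6-O2 forms, while C6-H6 breaks. C7-O2 drops to a single bond. The reacting atoms make a ring of four atoms at the transition state, and the product side is one molecule.

The energies are electronic energies at B3LYP-D3/TZVP in the gas phase, each side as the set optimised it, each molecule on its own: the energies and the saddle point come from the RGD1 data set, which assigned the saddle point to this reaction with a trained classifier and reports no path followed from it at a DFT level. Ours are the bond orders (Wiberg, IAO basis) and the IAO charges, at B3LYP-D3(BJ)/def2-SVP on the set's geometries.

Now to the hydrogen, the atom you want to locate in the ring. How close is it to its new carbon? The optimised saddle point has C7-H6 at 1.34 Å at the transition state. On this forming bond, the forecast of 1.40 Å for C7-H6 came out 0.06 Å too long, which counts as a hit. And the carbon it is leaving? There you find C6-H6 at 1.41 Å. The forecast of 1.35 Å for C6-H6 came out 0.06 Å too short, which counts as a hit. The guess that C7-H6 would be the longer of the two, however, did not hold. The remaining side of the ring is the new carbon-oxygen contact, and the geometry shows C6-O2 at 1.91 Å.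

Lengths are one view; the bond orders give you another. In the Wiberg analysis you meet C7-H6 with a bond order of 0.46, C6-O2 with a bond order of 0.37 and C6-H6 with a bond order of 0.37. The carbonyl bond itself appears as C7-O2 with a bond order of 1.22. How far has each bond come? Taking them in turn: C7-H6 has made 49% of its change in bond order, and C6-O2 has made 34% of its change in bond order. For the breaking bond, C6-H6 has made 60% of its change in bond order. For the two bonds at C6, at the transition state, C6-O2 is less advanced than C6-H6. Look at the average as well: on average the three forming and breaking bonds stand at 48% of their change in bond order at the transition state. The same analysis yields a synchronicity of 0.86 at the transition state. Where does that place the saddle point? Here the blind forecast that the transition state would be central holds: the saddle point is central.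

That leaves the energies. What does the step give back overall? The data set has a reaction energy of -16.7 kcal/mol. At this level, measured from the separate reactants, the step is more downhill than the forecaster's guess of two sides close in energy. For the way back you have a reverse barrier of 79.5 kcal/mol above the product. How high is the forward climb? The calculation finds a barrier of 62.8 kcal/mol above the separate reactants. As to that height, the blind forecast of 42.0 kcal/mol for the barrier came out 20.8 kcal/mol too low.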